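`CC(=O)O/[CH:3]=[CH:6]/[CH:4]=[CH:1]/C.N#C[C:7]#[CH:5]`

The bonds change within a ring of six reacting atoms at the saddle point: C1, C4, C6 and C3 from the diene `C/C=C/C=C/OC(C)=O`, and C7 and C5 from the alkyne `C#CC#N`. With labels, the step is `CC(=O)O/[CH:3]=[CH:6]/[CH:4]=[CH:1]/C.N#C[C:7]#[CH:5]>>CC(=O)O[C@H:3]1[CH:6]=[CH:4][C@@H:1](C)[CH:5]=[C:7]1C#N`. The drawn structures tell what has to happen. C1, the diene end that bears the methyl group, is joined to C5, the alkyne carbon that bears hydrogen, so C1-C5 forms. C3, the diene end that bears the acetoxy group, is joined to C7, the alkyne carbon that bears the cyano group, so C3-C7 forms. Within the diene, C1-C4 drops to a single bond and C6-C3 drops to a single bond, while C4-C6 rises to a double bond. The triple bond of the alkyne is left as the double bond between C5 and C7 of the product `CC(=O)O[C@H]1C=C[C@@H](C)C=C1C#N`, a cyclohexadiene that carries the acetoxy, cyano and methyl groups.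

The saddle point and the minima on both sides were optimised at B3LYP-D3(BJ)/def2-SVP, and every other level discussed below is a single point on those geometries. Two questions are open. How high is the barrier at the level of the geometries, and what does each other level make of it? A convention comes before any energy: unless something else is named, an energy here is an electronic energy at B3LYP-D3(BJ)/def2-SVP in the gas phase, and a barrier is counted from the separated molecules.

For the approach of the two molecules the optimisation level yields an 8.1 kcal/mol barrier in electronic energy above the separated molecules at B3LYP-D3(BJ)/def2-SVP in the gas phase. The product side is described by a reaction energy of -62.8 kcal/mol in electronic energy between the separate, relaxed molecules of the two sides at B3LYP-D3(BJ)/def2-SVP in the gas phase.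

What is left when the dispersion term is taken away? On the same geometries the calculation finds an 18.1 kcal/mol barrier in electronic energy above the separated molecules at B3LYP/def2-SVP//B3LYP-D3(BJ)/def2-SVP in the gas phase. Its counterpart for the whole step is a reaction energy of -54.2 kcal/mol in electronic energy between the separate, relaxed molecules of the two sides at B3LYP/def2-SVP//B3LYP-D3(BJ)/def2-SVP in the gas phase. As for the correction itself, at B3LYP-D3(BJ)/def2-SVP, in electronic energy, the D3(BJ) dispersion term lowers the barrier, counted from the separated molecules, by 10.0 kcal/mol.

The remaining level differs from that of the geometries in more than one respect. Here, again on those geometries, the result is a 15.2 kcal/mol barrier in electronic energy above the separated molecules at ωB97X-D/6-311+G(d,p)//B3LYP-D3(BJ)/def2-SVP in the gas phase. For the whole step it is a reaction energy of -65.6 kcal/mol in electronic energy between the separate, relaxed molecules of the two sides at ωB97X-D/6-311+G(d,p)//B3LYP-D3(BJ)/def2-SVP in the gas phase. For the barrier of this one saddle point, set against B3LYP-D3(BJ)/def2-SVP, ωB97X-D/6-311+G(d,p)//B3LYP-D3(BJ)/def2-SVP raises the barrier, counted from the separated molecules, by 7.1 kcal/mol, both in electronic energy in the gas phase.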